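Ethyl member: `CC[C:9](C(=O)OC)=[N+:6]=[N-:8].N#C[C:1](C#N)=[CH2:3]>>CC[C@:9]1(C(=O)OC)[N:6]=[N:8][CH2:3][C:1]1(C#N)C#N`

Methylsulfonyl member: `COC(=O)[C:9](S(C)(=O)=O)=[N+:6]=[N-:8].N#C[C:1](C#N)=[CH2:3]>>COC(=O)[C@@:9]1(S(C)(=O)=O)[N:6]=[N:8][CH2:3][C:1]1(C#N)C#N`

Read from left to right, both reactions drawn here are of one class: each is a 1,3-dipolar cycloaddition of a diazo compound to an alkene.

The single change between the two structures is the group on C9: an ethyl group in the ethyl member, a methylsulfonyl group, bonded through its sulfur, in the methylsulfonyl member. Worth noting for later: C9 is itself a reacting atom, so the changed group sits directly on an atom that gains a bond. Everything else is shared. C9 also carries a methyl ester group and is the carbon end of the diazo unit, a chain C9, N6, N8 with a formal plus charge on N6 and a formal minus charge on N8. The alkene partner is the same molecule in both reactions: C1 bears two cyano groups and is double-bonded to C3, a methylene end.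

Bond changes, same for both members: C9-C1 forms and N8-C3 forms, while C9-N6 drops to a single bond and C1-C3 drops to a single bond. Each product is a neutral five-membered ring running C9, N6, N8, C3, C1, with a nitrogen-nitrogen double bond between N6 and N8. In that ring C9 is a fully substituted stereocentre holding the ester and the changed group, C1 holds both cyano groups, and C3 stays a methylene, now between N8 and C1.

The two barriers have one kind of zero: the separated molecules; every barrier below is computed at B3LYP-D3(BJ)/def2-SVP in the gas phase; which barrier is the lower is said only for gaps over 1.0 kcal/mol; one set of geometries, from B3LYP-D3(BJ)/def2-SVP, serves both kinds of energy, and the harmonic frequencies come from there too; to get the zero-point-corrected energy, the harmonic vibrations' zero-point energy is added to the electronic energy.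

The ethyl member's barrier stands at 5.5 kcal/mol and the methylsulfonyl member's at 11.3 kcal/mol in electronic energy, a gap of 5.8 kcal/mol with the ethyl member as the lower.

The barriers in the zero-point-corrected energy are 6.8 kcal/mol for the ethyl member and 12.3 kcal/mol for the methylsulfonyl member; between the two lies a gap of 5.5 kcal/mol, the ethyl member being the lower.

From electronic energy to the zero-point-corrected energy the ethyl member's barrier moves by +1.3 kcal/mol and the methylsulfonyl member's by +1.0 kcal/mol; the gap between the two, counted as the methylsulfonyl member's barrier less the ethyl member's, changes from +5.8 kcal/mol to +5.5 kcal/mol, by 0.3 kcal/mol.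

Among 122 counted pairs that 139 reactions of the class form, a gap moves by 0.2 kcal/mol in the median where a barrier moves by 1.9 kcal/mol (sizes alone), and by 0.3 kcal/mol or less in eight pairs of ten; 102 of the pairs have a gap that is called in electronic energy: in the zero-point-corrected energy the order is kept in 102 of these, turned round in none and too close to call in none; the count holds this pair too.

Turning to a further pair of the class, take the gap in electronic energy as the estimate of the gap in the zero-point-corrected energy, usually to within 0.3 kcal/mol; a single barrier is another matter: its median move, 1.9 kcal/mol, is at least twice the gap's, 0.2 kcal/mol; the 0.3 kcal/mol comes from the spread of the gaps' moves and holds nothing of the error of the harmonic treatment.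

With 0.3 kcal/mol, the move of this pair's gap lies within the 0.3 kcal/mol that eight of ten keep; the ethyl member has the lower barrier in electronic energy and in the zero-point-corrected energy alike: the order holds.

How often such an estimate holds was counted on some computed cases of the class; for further cases it may hold less often.

Outside that comparison, on the same geometries, the more reliable ωB97M-V/def2-TZVP gives electronic barriers of 9.8 kcal/mol for the ethyl member and 19.7 kcal/mol for the methylsulfonyl member.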